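The question is which bonds change, and between which atoms, in the step `c1ccc(O[C@@H:6]([C:4]#[CH:9])[O:8][CH:2]=[CH2:1])cc1>>c1ccc(O[CH:6]=[C:4]=[CH:9][CH2:1][CH:2]=[O:8])cc1`, and what barrier the calculation gives for it. C1-C9 has to be made and O8-C6 has to be broken. The step drawn here, read from left to right, is a propargyl Claisen-type [3,3]-sigmatropic rearrangement to an allene.

The reactant `[CH:9]#[C:4][C@@H:6]([O:8][CH:2]=[CH2:1])Oc1ccccc1` is built on C6, a stereocentre that carries one hydrogen and three further groups: a phenoxy group, an ethynyl group attached through C4, and a vinyloxy group attached through O8. In the ethynyl group, C4 is triply bonded to C9, and C9 is a terminal carbon with one hydrogen. In the vinyloxy group, O8 is joined to C2, which carries one hydrogen and is doubly bonded to C1, a methylene end. Read along the bonds, C1, C2, O8, C6, C4 and C9 make an open chain with C1 and C9 at its two ends, and the new bond joins those two ends. At the saddle point the reacting atoms form a ring of six atoms. The phenoxy oxygen stays on C6 on both sides of the arrow, and the benzene ring carries no label.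

In the product `[O:8]=[CH:2][CH2:1][CH:9]=[C:4]=[CH:6]Oc1ccccc1`, C2-O8 rises to a double bond, and C2 is now an aldehyde carbon bearing one hydrogen. C1-C2 drops to a single bond, which leaves C1 as a methylene link between C2 and C9. C4-C9 is drawn triple in the reactant and double in the product, and C6-C4 rises to a double bond. C4 now stands between two double bonds and bears no hydrogen, at the centre of the allene unit. As drawn, the product carries no stereo mark at C6.

Gas phase, electronic energies, barriers from the reactant at its lowest located minimum; the geometries come from B3LYP-D3(BJ)/def2-SVP.

This step's barrier is 33.5 kcal/mol at M06-2X/def2-TZVP and 32.7 kcal/mol at ωB97M-V/def2-TZVP: it moves by -0.8 kcal/mol.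

Over 112 steps of the class, computed alike, that change has a median of -1.2 kcal/mol; its middle eight tenths run from -1.8 kcal/mol to -0.9 kcal/mol: this step lies over the upper end of that span.

What to allow for on a next step of this class computed alike: 0.6 kcal/mol around the barrier at M06-2X/def2-TZVP with the class's median added, as in eight of ten or more of these steps.

For this step too the sum came within the allowance: 32.3 kcal/mol, 0.4 kcal/mol from its barrier at ωB97M-V/def2-TZVP; that allowance is the span's longer side: a step can lie beyond the nearer end of the span and within the allowance; without the median added the miss is 0.8 kcal/mol; this step is one of the 112 steps counted.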